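Start with the drawing: `C([C:3]#[CH:8])N(C)[C@H]1CCc2c1cccc2O.c1c(OC)ccc([N:7]=[N+:5]=[N-:1])c1>>[n:5]1[n:7](-c2ccc(cc2)OC)[cH:8][c:3](CN([C@H]2CCc3c(cccc32)O)C)[n:1]1`. On the left stands the substrate, with a terminal alkyne: C8 carries the hydrogen and C3 carries the methylene group that leads to the amine nitrogen. That nitrogen also bears a methyl group and a carbon of a five-membered ring, and this ring is fused to a benzene ring with a hydroxyl group on it. Beside the substrate stands the anisyl azide, whose chain of nitrogens runs from N7 on the benzene ring through N5 to N1. The methoxy group sits opposite N7 on that ring. On the right, C8-N7 and C3-N1 are new bonds, and C3, C8, N7, N5 and N1 make up a ring. The amine and the hydroxyl group are drawn unchanged on the two sides.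

As drawn, the step is a cycloaddition of an azide to a terminal alkyne that gives the 1,4-triazole.

What would a chemist make of this with only the drawing to hand? The forecaster was given the structures, the bonds that change, the method and what was asked, and no number. The forecaster judged the alkyne to be essentially unactivated. It thought the amine nitrogen would exert only a mild inductive pull. It expected the distant phenol and the ring framework to play almost no part. It reasoned that the methoxy group would help little because the alkyne would not be a strong acceptor. The forecaster reasoned that the main cost would be bending the azide and the alkyne out of their linear shapes. It expected dispersion attraction between the partners to lower the value a little.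

For the geometry, the forecaster expected both forming bonds to be long at the transition state. It expected the two lengths to differ mildly. The forecaster reasoned that N1 should be easier to reach and, mistakenly, that it should carry more of the azide's nucleophilic density, though an azide's nucleophilic end is the substituted nitrogen, here N7. It thought N7 should be harder to reach and, on that mistaken premise, less nucleophilic, so its bond to C8 should be the longer one.

Now the calculation. Energies and geometries were produced by the neural network potential OrbMol v2. The potential was trained to match ωB97M-V/def2-TZVPD. A small network trained on like steps at the potential's target DFT level corrected geometries and energies alike. Values are gas-phase electronic energy, measured from the separate molecules.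

The two reactants face an 18.9 kcal/mol barrier. The blind forecast of 19.0 kcal/mol for the barrier lay 0.1 kcal/mol too high. The barrier belongs to a single initial conformer.

The ring closure as drawn comes with an energy change of -69.8 kcal/mol, between the separated, relaxed molecules of the two sides.

Next, the bonds. Charges and Wiberg bond orders stem from GFN2-xTB. The finished ring gives a yardstick, with C8-N7 at 1.35 Å at the end of the path and C3-N1 measuring 1.36 Å at the path's product end. The two new links carry a C8-N7 bond order of 0.23 in the transition structure and a C3-N1 bond order of 0.27. The old alkyne link shows a C8-C3 bond order of 2.58. The azide chain has an N7-N5 bond order of 1.43 and an N5-N1 bond order of 2.08. On charge, the substrate has given up electron density at the transition state, and the anisyl azide has taken up electron density at the saddle point.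

Back to the lengths. The link to the terminal alkyne carbon comes out with C8-N7 measuring 2.15 Å in the transition structure. The guess of 2.22 Å for C8-N7 came out 0.07 Å too long. On the other new bond, the geometry has C3-N1 at 2.14 Å at the saddle point. The guess of 2.08 Å for C3-N1 turned out 0.06 Å too short.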